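Which bonds have to be made and broken here? Read them off `C[N+:8](C)([CH2:5][C:6](C1CCC1)=[CH2:2])[O-:7]>>C[N:8](C)[O:7][CH2:2][C:6](C1CCC1)=[CH2:5]`: C2-O7 forms and C5-N8 breaks. As drawn, from left to right, this step is a [2,3]-Meisenheimer rearrangement of an allylic amine oxide. What are you looking at on the left? The reactant `[CH2:2]=[C:6]([CH2:5][N+:8](C)(C)[O-:7])C1CCC1` has a nitrogen, N8, with a positive formal charge, and it carries two methyl groups, the oxygen O7 with a negative formal charge, and the methylene carbon C5. C5 is attached to C6, and C6 bears a cyclobutyl group and a double bond to the terminal methylene carbon C2. Now follow the chain from O7 through N8, C5 and C6 to C2: its two ends are the atoms that join. What becomes of the double bond? C6-C5 rises to a double bond, and C2-C6 drops to a single bond. What is new in the product `[CH2:5]=[C:6]([CH2:2][O:7][N:8](C)C)C1CCC1`? C2 now bears O7, C5 is the terminal methylene carbon, and N8 and O7 carry no formal charge. Electronic energies in the gas phase, barriers from the reactant at its lowest located minimum; both levels on geometries from B3LYP-D3(BJ)/def2-SVP. At M06-2X/def2-TZVP this step's barrier is 26.9 kcal/mol, at ωB97M-V/def2-TZVP 25.2 kcal/mol: a move by -1.7 kcal/mol. In its class the 91 steps computed alike have a median move of -1.5 kcal/mol; eight of ten are found in the span from -1.9 kcal/mol to +0.1 kcal/mol: this step lies inside that span. In size the class's median move, -1.5 kcal/mol, stays under the allowance, so the allowance matters more; the class's median added to the barrier at M06-2X/def2-TZVP estimates the barrier at ωB97M-V/def2-TZVP for a next step computed alike, 1.6 kcal/mol being the allowance: in eight of ten cases or more a counted step stayed within the allowance. Left as it stands, this step's 26.9 kcal/mol at M06-2X/def2-TZVP lies 1.7 kcal/mol from its barrier at ωB97M-V/def2-TZVP; adding the median gives 25.4 kcal/mol and leaves 0.2 kcal/mol: within the allowance. This step belongs to the 91 steps counted.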